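`C[N:2]1[C:3](=O)[CH2:7][C@H:9]1c1c(F)c(F)c(F)c(F)c1F`

Start with what sits on the reacting atoms as drawn: a pentafluorophenyl ring on C9, a methyl group on N2 and a carbonyl oxygen on C3, in `C[N:2]1[C:3](=O)[CH2:7][C@H:9]1c1c(F)c(F)c(F)c(F)c1F>>C[N:2]=[C:3]=O.Fc1c(F)c(F)c([CH:9]=[CH2:7])c(F)c1F`.

As drawn, from left to right, this step is a [2+2] cycloreversion of a beta-lactam to an alkene and an isocyanate.

The left side is one molecule, built around a four-membered ring of one nitrogen and three carbons. Within that ring, N2 is an amide nitrogen and C3 is its carbonyl carbon. C7 is a plain methylene carbon with two hydrogens and no other group. C9 carries one hydrogen besides its aryl group, and it is the one stereocentre drawn in the reactant. The aryl group is a six-membered carbon ring with fluorine on each of its five free positions, including both positions next to the point of attachment.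

The right side is two molecules. One is methyl isocyanate, `C[N:2]=[C:3]=O`, which takes N2 and C3 from the ring. The other is pentafluorostyrene, `[CH2:7]=[CH:9]c1c(F)c(F)c(F)c(F)c1F`, which takes C9 and C7, with C7 as the methylene end of the alkene.

Two bonds break, C7-C3 and C9-N2, and they are opposite edges of the ring. On the product side, C7-C9 rises to a double bond, and N2-C3 rises to a double bond as well. C9 is now an alkene carbon, and the stereocentre drawn on the left is gone.

The class is one in which one molecule becomes two; energies, geometries and harmonic frequencies alike come from B3LYP-D3(BJ)/def2-SVP, gas phase; for both reaction energies the reactant side's energy is taken off the product side's: a difference between the separate, relaxed molecules of the two sides; 298.15 K, every species an ideal gas at 1 atm.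

The correction of this step is -17.0 kcal/mol: its reaction energy is 16.7 kcal/mol in electronic energy and -0.3 kcal/mol in free energy.

The entropy term alone comes to -14.5 kcal/mol: two molecules move and turn freely where one did, and what was vibration is now free motion; the rest of the correction, -2.5 kcal/mol, is zero-point energy and thermal enthalpy.

Whatever the class, over 8,144 computed steps in which one molecule becomes two, the largest with 24 non-hydrogen atoms, the median correction is -15.1 kcal/mol, four in five from -17.1 kcal/mol to -13.3 kcal/mol; where no class is known, take 15.1 kcal/mol off the electronic reaction energy and keep a margin of 2.0 kcal/mol. That margin comes from the steps counted, most of which lose a small molecule, and does not hold for every class: many steps that split a molecule take off about 18 kcal/mol.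

Within the class, over 46 counted steps, the correction has its median at -16.8 kcal/mol; -17.9 kcal/mol to -16.2 kcal/mol holds four of five; this step's own correction lies inside that range.

The reaction energy in free energy of a further step of this class is estimated by its electronic reaction energy less 16.8 kcal/mol, the margin being 1.1 kcal/mol, that range's farthest reach from its median; it is the correction's spread that the margin measures: how accurate the reaction energy is at this level is another matter.

This step by the coarser rule: 1.6 kcal/mol, against -0.3 kcal/mol from the calculation, a gap of 1.9 kcal/mol, inside that rule's margin of 2.0 kcal/mol.

The class's rule, worked likewise: 16.7 kcal/mol less 16.8 kcal/mol gives -0.1 kcal/mol, 0.2 kcal/mol from the computed -0.3 kcal/mol, inside the class's margin of 1.1 kcal/mol; of the two the class's rule lands nearer.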